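`C[C:6](=O)[O:9][N-:2][C:3](=[O:5])[c:7]1cccc(F)c1`

Nothing here gets taken on trust, so begin at the reactant end of the path, with the anion and its labels. The formal negative charge sits on N2. N2 has two neighbours: C3, the carbonyl carbon that carries O5 and the fluorinated ring through C7, and O9, the oxygen of the acetyl group, joined to C6. The whole step as drawn is `C[C:6](=O)[O:9][N-:2][C:3](=[O:5])[c:7]1cccc(F)c1>>C[C:6](=O)[O-:9].Fc1ccc[c:7]([N:2]=[C:3]=[O:5])c1`.

As drawn, from left to right, this step is a Lossen rearrangement of an O-acyl hydroxamate anion to an isocyanate and a carboxylate ion.

Read the two sides atom by atom. On the right, the ring carbon C7 is bound to N2, so C7-N2 forms. C7-C3 breaks, and N2-O9 breaks: one new bond, two lost. C3 stays on N2, and C3-N2 rises to a double bond, while O5 stays on C3. O9 stays on C6 and carries the formal negative charge of the carboxylate ion. The fluorine takes part in no drawn bond change. The drawing says which bonds change and leaves open where the transition state lies and in what order they change.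

Those two matters call for a calculation. The terms come now: the level is B3LYP-D3(BJ)/ma-def2-SVP (with p functions on hydrogen) in a conductor-like polarizable continuum model of water and the energies are given in electronic energy, unless something else is named; a barrier is counted from the minimum at the reactant end of the path; the geometries were optimised in that medium too. Also, by bond order is meant the Wiberg bond order in the IAO basis, by charge the IAO charge.

Look at N2 and C7. How far apart do they stand? 1% into the stretch of the path in which the bonds change, the electronic energy at B3LYP-D3(BJ)/ma-def2-SVP (with p functions on hydrogen) in a conductor-like polarizable continuum model of water stands at 8.2 kcal/mol above the minimum at the reactant end of the path; C7-N2 is 2.33 Å long (bond order 0.03), C7-C3 is 1.54 Å long (0.91), N2-O9 is 1.56 Å long (0.84).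

Where, then, does the transition state lie? The transition state lies at 41% of the stretch of the path in which the bonds change. How high does it stand? The calculation gives a barrier of 27.9 kcal/mol in electronic energy above the minimum at the reactant end of the path at B3LYP-D3(BJ)/ma-def2-SVP (with p functions on hydrogen) in a conductor-like polarizable continuum model of water. Beside it stands a barrier of 31.7 kcal/mol in electronic energy above the minimum at the reactant end of the path at ωB97M-V/def2-TZVP//B3LYP-D3(BJ)/ma-def2-SVP (with p functions on hydrogen) in a conductor-like polarizable continuum model of water.

How much of the bond change has happened there? The three forming and breaking bonds have made 47% of their change in bond order at the transition state, on average: by that measure (under 40% early, over 60% late) it is central; where it lies on the way, in per cent of the stretch, is another measure. At that saddle point, how does N2-O9 stand against C7-N2? At the transition state, N2-O9 is further along than C7-N2. And against C7-C3? At the transition state, N2-O9 is further along than C7-C3.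

Do N2-O9 and C7-N2 change together, or one after the other? Along the path N2-O9 changes before C7-N2. And C7-C3 against N2-O9? Along the path C7-C3 lags behind N2-O9. At which point of the stretch is N2-O9 half changed? N2-O9 is half changed at 30% of the stretch of the path in which the bonds change. The path runs in one stage.

Turn to C7, the atom that trades C3 for N2. How long are C7-N2 and C7-C3 further along? 77% into the stretch of the path in which the bonds change, the electronic energy at B3LYP-D3(BJ)/ma-def2-SVP (with p functions on hydrogen) in a conductor-like polarizable continuum model of water stands at 2.4 kcal/mol below the minimum at the reactant end of the path; C7-N2 is 1.49 Å long (bond order 0.88), C7-C3 is 1.95 Å long (0.13), N2-O9 is 2.57 Å long (0.01). At 77% of that stretch the path is not yet at its end: the energy there lies 31.9 kcal/mol above the minimum at the product end of the path. The step has a -34.3 kcal/mol reaction energy in electronic energy between the minima at the two ends of the path at B3LYP-D3(BJ)/ma-def2-SVP (with p functions on hydrogen) in a conductor-like polarizable continuum model of water.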